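`CN(C)c1ccc(/[CH:6]=[CH:7]/[CH2:1][O:9][C:3]#[N:4])cc1`

Let us look at the left-hand structure as drawn. C6 carries an aryl ring with a dimethylamino group at the para position, and C6 is doubly bonded to C7. C7 bears one hydrogen and leads on to C1, a methylene that holds O9. O9 in turn carries a cyano group, made up of C3 and N4. So the nitrogen end of that cyano group and the aryl-bearing carbon are the two atoms we want to keep an eye on. Here is the whole step on the board: `CN(C)c1ccc(/[CH:6]=[CH:7]/[CH2:1][O:9][C:3]#[N:4])cc1>>CN(C)c1ccc([C@H:6]([CH:7]=[CH2:1])[N:4]=[C:3]=[O:9])cc1`.

The step drawn here, read from left to right, is a [3,3]-sigmatropic rearrangement of an allylic cyanate or thiocyanate to an isocyanate or isothiocyanate.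

We read the changes from the drawing. N4-C6 forms and O9-C1 breaks. C3-O9 rises to a double bond, and C1-C7 rises to a double bond. C7-C6 drops to a single bond. N4-C3 is drawn triple on the left and double on the right. On the product side, C6 holds the aryl ring, a hydrogen, N4 of the isocyanate group and C7, while C1 is now a methylene end of an alkene.

The calculation locates the saddle point and the minima on both sides at B3LYP-D3(BJ)/def2-SVP, and each further level here is a single point on those geometries. At that saddle point the reacting atoms form a ring of six atoms. How high does it stand above the reactant? And how far does that number differ from level to level?

What follows is electronic energy at B3LYP-D3(BJ)/def2-SVP in the gas phase, with each barrier counted from the reactant at its lowest located minimum, wherever nothing else is named. For the geometry's own level we write down a 10.5 kcal/mol barrier above the reactant at its lowest located minimum, in electronic energy at B3LYP-D3(BJ)/def2-SVP in the gas phase. Let us begin the single points with the level that changes the basis set alone, which brings a 7.4 kcal/mol barrier above the reactant at its lowest located minimum, in electronic energy at B3LYP-D3(BJ)/def2-TZVP//B3LYP-D3(BJ)/def2-SVP in the gas phase. Keeping that basis set, we now change the functional and arrive at a 17.8 kcal/mol barrier above the reactant at its lowest located minimum, in electronic energy at M06-2X/def2-TZVP//B3LYP-D3(BJ)/def2-SVP in the gas phase. One more functional on that basis set gives us a 14.9 kcal/mol barrier above the reactant at its lowest located minimum, in electronic energy at ωB97X-D/def2-TZVP//B3LYP-D3(BJ)/def2-SVP in the gas phase.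

Now the other end of the path: where does the product lie? The geometry's own level has a -24.5 kcal/mol reaction energy between the reactant and the product, each at its lowest located minimum, in electronic energy at B3LYP-D3(BJ)/def2-SVP in the gas phase. The single point with the new basis set has a -22.4 kcal/mol reaction energy between the reactant and the product, each at its lowest located minimum, in electronic energy at B3LYP-D3(BJ)/def2-TZVP//B3LYP-D3(BJ)/def2-SVP in the gas phase. The next level on our list has a -20.6 kcal/mol reaction energy between the reactant and the product, each at its lowest located minimum, in electronic energy at M06-2X/def2-TZVP//B3LYP-D3(BJ)/def2-SVP in the gas phase. The remaining level has a -24.3 kcal/mol reaction energy between the reactant and the product, each at its lowest located minimum, in electronic energy at ωB97X-D/def2-TZVP//B3LYP-D3(BJ)/def2-SVP in the gas phase.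

Let us return to the barriers and set each single point against the geometry's own level, in the same order as before. With B3LYP-D3(BJ)/def2-SVP as the reference, B3LYP-D3(BJ)/def2-TZVP//B3LYP-D3(BJ)/def2-SVP gives a barrier, counted from the reactant at its lowest located minimum, that is 3.1 kcal/mol lower, in electronic energy in the gas phase. We move on to the second functional. With B3LYP-D3(BJ)/def2-SVP as the reference, M06-2X/def2-TZVP//B3LYP-D3(BJ)/def2-SVP gives a barrier, counted from the reactant at its lowest located minimum, that is 7.3 kcal/mol higher, in electronic energy in the gas phase. That leaves the third functional on the board. With B3LYP-D3(BJ)/def2-SVP as the reference, ωB97X-D/def2-TZVP//B3LYP-D3(BJ)/def2-SVP gives a barrier, counted from the reactant at its lowest located minimum, that is 4.4 kcal/mol higher, in electronic energy in the gas phase.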